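What barrier, what lengths for the two forming bonds and what kind of transition state belong to the step `Clc1ccc([N:5]=[N+:2]=[N-:7])cc1.CC(=O)OC[C:9]#[C:1]C>>CC(=O)OC[c:9]1[n:5](-c2ccc(Cl)cc2)[n:2][n:7][c:1]1C`? The forecaster reasoned that neither the methyl group on C1 nor the acetoxymethyl group on C9 would conjugate with the alkyne or polarise it strongly. It reasoned that the alkyne would be close to electronically neutral. The forecaster judged that the para-chlorophenyl group on N5 would lower the orbitals of the dipole only slightly. The forecaster concluded that weak orbital interactions in both directions would set the height of the barrier. It expected the stabilisation of the complex of the two molecules to add to the climb. The forecaster mistook the terminal N7 for the more nucleophilic end, which in an azide is the substituted nitrogen, and so reasoned that N7-C1 should be the shorter forming bond at the transition state. The forecaster expected the acetoxymethyl group to make C9 a little more electrophilic. It expected the aryl group on N5 and the methyl group on C1 to push the other way, and it expected only a small difference between the two lengths. The forecaster reasoned that the alkyne pi system would be only partly broken and the ring far from closed, so the transition state should be central.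

The step drawn here, read from left to right, is a 1,3-dipolar cycloaddition of an azide to an alkyne. In the calculation, partner A is `[N-:7]=[N+:2]=[N:5]c1ccc(Cl)cc1`, which bears N2, N5 and N7, and partner B is `C[C:1]#[C:9]COC(C)=O`, which bears C1 and C9. Two bonds form in this step, N5-C9 and N7-C1. The product ring holds five atoms. The path has a single stage. Between the frontier orbitals of the partners, the gap from the HOMO of partner B to the LUMO of partner A at B3LYP-D3(BJ)/def2-SVP, 5.8 eV, is smaller than the gap from the HOMO of partner A to the LUMO of partner B at B3LYP-D3(BJ)/def2-SVP, 6.6 eV.

Energies enter here, and unless something else is named, barriers are counted from the complex of the two partners and given in electronic energy, in the gas phase, at ωB97M-V/def2-TZVP//B3LYP-D3(BJ)/def2-SVP. Over the whole step the calculation gives a reaction energy that comes to -66.4 kcal/mol between the minima at the two ends of the path, in electronic energy at ωB97M-V/def2-TZVP//B3LYP-D3(BJ)/def2-SVP in the gas phase. The cost of reaching the transition state divides between the partners. The 19.3 kcal/mol of electronic energy to distort partner A, the 9.9 kcal/mol of electronic energy to distort partner B and the electronic interaction energy of -17.1 kcal/mol between them add up to the barrier of 12.1 kcal/mol in electronic energy above the separated molecules at B3LYP-D3(BJ)/def2-SVP in the gas phase. The step itself has a barrier that comes to 25.2 kcal/mol above the complex of the two partners, in electronic energy at ωB97M-V/def2-TZVP//B3LYP-D3(BJ)/def2-SVP in the gas phase. The blind forecast of 27.0 kcal/mol for the barrier in electronic energy above the complex of the two partners at ωB97M-V/def2-TZVP//B3LYP-D3(BJ)/def2-SVP in the gas phase came out 1.8 kcal/mol too high, which counts as a hit.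

The geometry of the saddle point comes next. The optimised structure has N7-C1 measuring 2.12 Å at the transition state. The forecast of 2.15 Å for N7-C1 came out 0.03 Å too long, which counts as a hit. At the other end of the azide, the same structure has N5-C9 measuring 2.27 Å. The forecast of 2.28 Å for N5-C9 came out 0.01 Å too long, which counts as a hit. Ring closure brings N7-C1 measuring 1.37 Å at the product end of the path and N5-C9 measuring 1.38 Å.

Bond orders answer the last question, how far the bonds have changed at the saddle point. Charges are IAO charges and bond orders are Wiberg bond orders in the IAO basis, at B3LYP-D3(BJ)/def2-SVP. The forming bonds stand at an N7-C1 bond order of 0.32 at the transition state and an N5-C9 bond order of 0.24. The bonds of the two partners stand at an N2-N7 bond order of 2.10 and a C9-C1 bond order of 2.45. N7-C1 has covered 24% of the way to its product bond order, and N5-C9 has covered 20% of the way to its product bond order. N7-C1 and N5-C9 are about equally far along at the transition state. The two forming bonds have made 22% of their change in bond order on average at the transition state. On the position of the transition state along the path, the blind forecast that the transition state would be central does not hold: the transition state is early.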